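To get from left to right in `CC(C)(C)O[C:1](=[CH2:5])[CH2:8][Se@@:9](C)=[O:3]>>CC(C)(C)O[C:1]([CH2:5][O:3][Se:9]C)=[CH2:8]`, C5-O3 must form and C8-Se9 must break. As drawn, from left to right, this step is a [2,3]-sigmatropic rearrangement of an allylic sulfoxide or selenoxide (the Mislow-Evans type). On the left stands an allylic selenoxide that also carries a tert-butoxy group on its alkene. C1 bears that group through the ether oxygen, and C1 is joined to C5 by the double bond and to C8 by a single bond. C5 is the terminal carbon of the alkene, a methylene with two hydrogens. C8 is a methylene as well, and it links C1 to Se9. Se9 carries a methyl group besides C8 and O3, and the drawing gives this selenium a defined configuration. O3 is bound to Se9 alone, drawn with a double bond. The atoms C5, C1, C8, Se9 and O3 run as one chain in the reactant, and C5-O3 joins its two ends. At the transition state the reacting atoms form a ring of five atoms, and that ring holds all the bonds that change. C1-C8 rises to a double bond. C5-C1 drops to a single bond, and Se9-O3 drops to a single bond as well. What is new in the product is the link from C5 through O3 to Se9, and a double bond that ends at C8, now the terminal methylene. Se9 is drawn with two single bonds, to O3 and to its methyl group, and C1 still bears the tert-butoxy group. Electronic energies in the gas phase, barriers from the reactant at its lowest located minimum; both levels on geometries from B3LYP-D3(BJ)/def2-SVP. At B3LYP-D3(BJ)/def2-SVP this step's barrier is 13.4 kcal/mol, at ωB97M-V/def2-TZVP 23.6 kcal/mol: a move by +10.2 kcal/mol. Eight of ten of the 63 steps of its class computed alike show a move between +7.2 kcal/mol and +13.2 kcal/mol, with a median of +12.1 kcal/mol: this step lies inside that span. A next step of this class computed alike: its barrier at B3LYP-D3(BJ)/def2-SVP plus the class's median, give or take 4.9 kcal/mol, is what to expect at ωB97M-V/def2-TZVP: it held in eight of ten or more of these steps. This step's own sum, 25.5 kcal/mol, misses its barrier at ωB97M-V/def2-TZVP by 1.9 kcal/mol: within the allowance; without the median added the miss is 10.2 kcal/mol; this step is itself among the 63 steps counted.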